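The question: trace the step `[CH:8]#[N+:7][CH2-:6].N#CCOC(=O)[CH:3]=[CH2:4]>>N#CCOC(=O)[C@H:3]1[CH2:6][N:7]=[CH:8][CH2:4]1` along its path, from the reactant end to the product end.

At the reactant end stand two separate molecules. One of them, `[CH:8]#[N+:7][CH2-:6]`, is a chain of three heavy atoms. C8 carries one hydrogen and a triple bond to N7, N7 bears the positive charge, and C6, a methylene end bonded to N7, bears the negative charge. The other, `N#CCOC(=O)[CH:3]=[CH2:4]`, has a double bond between C4 and C3. C4 is a methylene end, and C3 carries one hydrogen and the ester group. The ester oxygen is bonded to a methylene group, and that group carries the cyano group.

Comparing the two sides of the drawing, two bonds form: C8-C4 and C6-C3. C4-C3 drops to a single bond. The product `N#CCOC(=O)[C@H:3]1[CH2:6][N:7]=[CH:8][CH2:4]1` holds a five-membered ring. In that ring N7 has a double bond to C8, and the ester group stands on C3. The step drawn here, read from left to right, is a 1,3-dipolar cycloaddition of a nitrile ylide to an alkene.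

Two conventions apply from here on. The setting, unless another is named: electronic energy, B3LYP-D3(BJ)/def2-SVP, the gas phase, with a barrier measured from the complex of the two partners. Bond orders are Wiberg bond orders in the IAO basis.

The part of the path to read now is the stretch in which C8-C4 and C6-C3 form. Where on that stretch does the transition state lie? The transition state comes at 22% of the stretch of the path in which the bonds change. How far apart do C8 and C4, and C6 and C3, stand there, and what is the energy? 22% into the stretch of the path in which the bonds change, the electronic energy at B3LYP-D3(BJ)/def2-SVP in the gas phase stands at 2.3 kcal/mol above the complex of the two partners; C8-C4 is 2.29 Å long (bond order 0.29), C6-C3 is 2.77 Å long (0.13).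

How high is the barrier of the step? The calculation finds a barrier of 2.3 kcal/mol at B3LYP-D3(BJ)/def2-SVP in the gas phase, in electronic energy, above the complex of the two partners. Beside it stands a barrier of 3.7 kcal/mol at ωB97M-V/def2-TZVP//B3LYP-D3(BJ)/def2-SVP in the gas phase, in electronic energy, above the complex of the two partners.

How far have the forming bonds come at the transition state? The two forming bonds have made 18% of their change in bond order at the transition state, on average: by that measure (under 40% early, over 60% late) it is early; where it lies on the way, in per cent of the stretch, is another measure.

Do C8-C4 and C6-C3 change together or one after the other? Along the path C8-C4 changes before C6-C3. Where on the stretch does each of them reach the midpoint of its change? C8-C4 has made half of its change by 38% of the stretch of the path in which the bonds change, and C6-C3 has made half of its change by 59% of that stretch. Along the path the bonds change in one stage.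

Then the bonds to look at are C8-C4 and C6-C3 once more: 51% into the stretch of the path in which the bonds change, the electronic energy at B3LYP-D3(BJ)/def2-SVP in the gas phase stands at 9.4 kcal/mol below the complex of the two partners; C8-C4 is 1.84 Å long (bond order 0.74), C6-C3 is 2.52 Å long (0.40). From the point at 51% of that stretch the energy has 52.3 kcal/mol yet to fall to the minimum at the product end of the path. The calculation gives a reaction energy of -61.7 kcal/mol at B3LYP-D3(BJ)/def2-SVP in the gas phase, in electronic energy, between the minima at the two ends of the path. For steps of this kind the more reliable ωB97M-V/def2-TZVP puts the reaction energy about 8 kcal/mol lower than B3LYP-D3(BJ)/def2-SVP does, which would make it about -70 kcal/mol for this step.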